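`[CH:3]#[N+:5][S-:6].C[C:1](C)=[CH:9]c1ncco1>>C[C:1]1(C)[S:6][N:5]=[CH:3][C@@H:9]1c1ncco1`

`[CH:3]#[N+:5][S-:6].C[C:1](C)=[CH:9]c1c(F)c(F)c(F)c(F)c1F>>C[C:1]1(C)[S:6][N:5]=[CH:3][C@@H:9]1c1c(F)c(F)c(F)c(F)c1F`

Each of the two reactions drawn here, read from left to right, is a 1,3-dipolar cycloaddition of a nitrile sulfide to an alkene.

Both the oxazol-2-yl member and the pentafluorophenyl member start from the same nitrile sulfide, `[CH:3]#[N+:5][S-:6]`. In it, C3 bears one hydrogen and is triple-bonded to N5, which carries the formal positive charge; N5 is bonded to the terminal S6, which carries the formal negative charge. The alkene has the same frame in both members: C1 bears two methyl groups and is double-bonded to C9, and C9 bears one hydrogen and the group that differs. Two bonds form in each reaction. C3-C9 joins the carbon end of the nitrile sulfide to the alkene, and S6-C1 joins its sulfur end to the alkene. No bond breaks. C9-C1 drops to a single bond, and C3-N5, drawn triple in the nitrile sulfide, is drawn double in the product. The changed group stands directly on C9, an atom that gains a bond. In the oxazol-2-yl member it is a five-membered ring of three carbons, one nitrogen and one oxygen, attached through the carbon between its oxygen and its nitrogen. In the pentafluorophenyl member it is a benzene ring with fluorine on all five free positions, attached through the remaining carbon. The products are `C[C:1]1(C)[S:6][N:5]=[CH:3][C@@H:9]1c1ncco1` and `C[C:1]1(C)[S:6][N:5]=[CH:3][C@@H:9]1c1c(F)c(F)c(F)c(F)c1F`. Each contains a new neutral five-membered ring of three carbons, one nitrogen and one sulfur, with the nitrogen and sulfur adjacent. In this ring, C1 keeps its two methyl groups and C9 keeps the changed group.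

Electronic energy and the gas phase apply to every barrier here; gaps of 1.0 kcal/mol or less are left uncalled; either member's barrier starts from the separated molecules; the geometries come from B3LYP-D3(BJ)/def2-SVP for both levels. The barriers at B3LYP-D3(BJ)/def2-SVP are 7.1 kcal/mol for the oxazol-2-yl member and 6.0 kcal/mol for the pentafluorophenyl member; the pentafluorophenyl member's is the lower by 1.1 kcal/mol. At ωB97M-V/def2-TZVP the calculation gives 11.1 kcal/mol for the oxazol-2-yl member and 11.6 kcal/mol for the pentafluorophenyl member; at 0.5 kcal/mol apart the two are too close to call. Set against B3LYP-D3(BJ)/def2-SVP, ωB97M-V/def2-TZVP moves the oxazol-2-yl member's barrier by +4.0 kcal/mol and the pentafluorophenyl member's by +5.6 kcal/mol; the pentafluorophenyl member's barrier less the oxazol-2-yl member's makes a gap of -1.1 kcal/mol before the change and of +0.5 kcal/mol after, a move of 1.6 kcal/mol. Taking the counted pairs of the class together, 522 pairs of 364 reactions, a barrier's move has a median size of 5.1 kcal/mol, a gap's move one of 0.4 kcal/mol, and eight of ten gaps move by no more than 0.8 kcal/mol; 284 of the pairs have a gap that is called at B3LYP-D3(BJ)/def2-SVP: at ωB97M-V/def2-TZVP the order is kept in 243 of these, turned round in none and too close to call in 41; this pair is one of those counted. If a further pair of this class is in question, the gap at B3LYP-D3(BJ)/def2-SVP stands for the gap at ωB97M-V/def2-TZVP, give or take 0.8 kcal/mol in eight cases of ten; a single barrier is another matter: its median move, 5.1 kcal/mol, is at least twice the gap's, 0.4 kcal/mol; these numbers leave aside how near either level comes to the truth. This pair's gap moves by 1.6 kcal/mol, beyond the allowance of 0.8 kcal/mol; the pentafluorophenyl member has the lower barrier at B3LYP-D3(BJ)/def2-SVP; at ωB97M-V/def2-TZVP the two are too close to call.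

How often such an estimate holds was counted on some computed cases of the class; for further cases it may hold less often.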